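`C[Si](C)(C)[N:6]=[N+:2]=[N-:1].N#C[CH:5]=[CH2:3]>>C[Si](C)(C)[N:6]1[N:2]=[N:1][C@@H:5](C#N)[CH2:3]1`

`FC(F)(F)c1ccc([N:6]=[N+:2]=[N-:1])cc1.N#C[CH:5]=[CH2:3]>>N#C[C@H:5]1[N:1]=[N:2][N:6](c2ccc(C(F)(F)F)cc2)[CH2:3]1`

Read from left to right, both reactions drawn here are of one class: each is a 1,3-dipolar cycloaddition of an azide to an alkene.

One change separates these two drawings: the group on N6, which is trimethylsilyl in the trimethylsilyl member and 4-(trifluoromethyl)phenyl in the 4-(trifluoromethyl)phenyl member. The alkene partner is the same molecule in both: C3 is its methylene end, C5 carries the cyano group, and the two are joined by the double bond. The azide is three nitrogens in a row, N6, N2 and N1, with the formal plus charge on N2 and the formal minus charge on N1.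

In the trimethylsilyl member, silicon is bonded straight to N6 and carries three methyl groups. In the 4-(trifluoromethyl)phenyl member, a benzene ring is bonded to N6 through one ring carbon, and the trifluoromethyl group stands on the ring carbon opposite, across the ring from N6. In both members the changed group sits directly on a reacting atom.

Two bonds form, the same two in both reactions: N6-C3 closes onto the methylene end, and N1-C5 closes onto the carbon with the cyano group. Nothing breaks outright as drawn. C3-C5 drops to a single bond, and N6-N2 drops to a single bond.

Each product is a five-membered ring running N6, N2, N1, C5, C3 and back to N6, with a double bond between N2 and N1. The changed group stays on N6 and the cyano group stays on C5.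

The geometries come from the gas phase for both media; the zero of both barriers is the separated molecules; the barriers are told in electronic energy, all of them at B3LYP-D3(BJ)/def2-SVP; which barrier is the lower is said only for gaps over 1.0 kcal/mol.

The barriers in the gas phase are 14.7 kcal/mol for the trimethylsilyl member and 13.2 kcal/mol for the 4-(trifluoromethyl)phenyl member, a gap of 1.5 kcal/mol with the 4-(trifluoromethyl)phenyl member as the lower.

The trimethylsilyl member comes to a barrier of 14.6 kcal/mol in a conductor-like polarizable continuum model of toluene, the 4-(trifluoromethyl)phenyl member to one of 13.1 kcal/mol, a gap of 1.5 kcal/mol with the 4-(trifluoromethyl)phenyl member as the lower.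

From the gas phase to the conductor-like model of toluene the trimethylsilyl member's barrier moves by -0.1 kcal/mol and the 4-(trifluoromethyl)phenyl member's by -0.1 kcal/mol: taken as the 4-(trifluoromethyl)phenyl member's barrier less the trimethylsilyl member's, the gap is -1.5 kcal/mol before the change and after, no move to the tenth.

Across 490 counted pairs of 505 reactions in this class, by size, the median move is 0.8 kcal/mol for a barrier and 0.3 kcal/mol for a gap, and eight gaps of ten move by 0.6 kcal/mol or less; where the gap is called in the gas phase, in 278 pairs, the order holds in the conductor-like model of toluene in 253, turns in none and is too close to call in 25; this pair is among those counted.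

As for a further pair of this class, carry the gap over from the gas phase to the conductor-like model of toluene unchanged and allow 0.6 kcal/mol, which covers eight cases of ten; the barriers themselves move at least twice as far: 0.8 kcal/mol in the median against 0.3 kcal/mol; these numbers are on the change of medium alone, not on how true the continuum model is.

Here the gap moves by 0.0 kcal/mol and so lies within the 0.6 kcal/mol that eight of ten keep; the pair's order holds: the 4-(trifluoromethyl)phenyl member has the lower barrier in the gas phase and in the conductor-like model of toluene.

How often such an estimate holds was counted on some computed cases of the class; for further cases it may hold less often.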